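Student: When isopropyl azide adds to acrylamide, what happens to the bonds along the way, and where does the top of the hill lie?

Let us begin with what the drawings show. The azide is `CC(C)[N:9]=[N+:1]=[N-:8]`. It is a chain of three nitrogen atoms: N9 carries the isopropyl group, N1 sits in the middle with a formal positive charge, and N8 is the free end with a formal negative charge. The alkene is `NC(=O)[CH:2]=[CH2:4]`. Here C2 carries the carboxamide group and one hydrogen, while C4 is the unsubstituted methylene end. The product is `CC(C)[N:9]1[N:1]=[N:8][C@H:2](C(N)=O)[CH2:4]1`, a ring of five atoms made of the three nitrogens and the two alkene carbons.

Reading reactants against product tells us which bonds must change. N9-C4 forms, which joins the nitrogen bearing the isopropyl group to the methylene end. N8-C2 forms, which joins the terminal nitrogen to the carbon bearing the carboxamide group. C4-C2 drops to a single bond. N9-N1 drops to a single bond as well. N1 and N8 are still drawn with a double bond in the product, and C2 has become a stereocentre. At the transition state the reacting atoms form a ring of five atoms, and the calculation has the carbonyl group of the carboxamide turned s-cis to the reacting C4-C2 double bond.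

The drawings leave several things open. How long are the two new bonds at the points we visit, and what are their bond orders there? Where on the path does the transition state come? Do the bond changes happen in one go or in separate stages? How high is the barrier?

Two conventions are needed to walk the path. On the bonds, by bond order is meant the Wiberg bond order in the IAO basis. On the energies, what follows is electronic energy at B3LYP-D3(BJ)/def2-SVP in the gas phase wherever nothing else is named, with each barrier counted from the complex of the two partners.

Start at the reactant end and look at the two gaps between the partners, from N9 to C4 and from N8 to C2. 3% into the stretch of the path in which the bonds change, the electronic energy at B3LYP-D3(BJ)/def2-SVP in the gas phase stands at 5.7 kcal/mol above the complex of the two partners; N9-C4 is 2.46 Å long (bond order 0.08), N8-C2 is 2.70 Å long (0.05).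

Now move on to the top of the energy profile and look at the same two contacts again, at their lengths and at their bond orders. 44% into that stretch the energy stands at 14.8 kcal/mol; N9-C4 is 2.03 Å long (bond order 0.40), N8-C2 is 2.26 Å long (0.31).

That point is the saddle point itself: the transition state comes at 44% of the stretch of the path in which the bonds change. On how to class it, judged by how far the bond changes have come, the transition state is early.

What about each new bond taken by itself, and the place where its change reaches the midpoint? For the bond to the methylene end, N9-C4 reaches half of its change at 50% of the stretch of the path in which the bonds change. For the bond to the carbon with the carboxamide group, N8-C2 reaches half of its change at 58% of that stretch. As to the shape of the whole process, along the path the bonds change in one stage.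

That leaves your question about the height. The path we have walked has a barrier in electronic energy above the complex of the two partners at B3LYP-D3(BJ)/def2-SVP in the gas phase that comes to 14.8 kcal/mol. Energies taken on the same geometries with the second method yield a barrier in electronic energy above the complex of the two partners at ωB97M-V/def2-TZVP//B3LYP-D3(BJ)/def2-SVP in the gas phase that comes to 18.1 kcal/mol.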